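We begin at the reactant end, with the two molecules as they are drawn on the left of the arrow. The step, written out with its atom labels, is `CS(=O)(=O)[N:9]=[N+:5]=[N-:8].O=[N+]([O-])[CH:4]=[CH2:7]>>CS(=O)(=O)[N:9]1[N:5]=[N:8][CH2:7][C@H:4]1[N+](=O)[O-]`. Take the left-hand molecule first. It holds a chain of three nitrogens, N9, N5 and N8, and N9 carries the sulfonyl group, whose sulfur also bears a methyl group and two oxygens. N5 carries a formal positive charge and N8 a formal negative charge. The right-hand molecule has two carbons, C4 and C7, joined by a double bond. C4 bears the nitro group and one hydrogen, and C7 is a methylene end.

The step drawn here, read from left to right, is a 1,3-dipolar cycloaddition of an azide to an alkene.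

Now we read the right side of the arrow. Two bonds form: N9-C4 and N8-C7. N9 is attached to C4, the carbon with the nitro group, and N8 is attached to C7, the methylene end. The drawn product has a ring of five atoms: N9, N5, N8, C7 and C4. The sulfonyl group stays on N9 and the nitro group stays on C4. In the drawing, C4-C7 drops to a single bond and N9-N5 drops to a single bond. The formal charges on N5 and N8 are gone, and the nitro group keeps its own pair.

We now walk the path from the reactant end toward the product end, and we fix our terms for the walk. Unless something else is named, barriers are counted from the complex of the two partners and given in electronic energy, in the gas phase, at B3LYP-D3(BJ)/def2-SVP. By bond order is meant the Wiberg bond order in the IAO basis. The path has a single stage.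

Where does the transition state lie? The transition state lies at 47% of the stretch of the path in which the bonds change.

We look now at two pairs of atoms, N9 with C4 and N8 with C7. 47% of the way along the stretch of the path in which the bonds change, the electronic energy at B3LYP-D3(BJ)/def2-SVP in the gas phase lies 21.6 kcal/mol above the complex of the two partners; N9-C4 measures 2.10 Å (bond order 0.35), N8-C7 measures 2.03 Å (0.44).

How high is the climb to the transition state? The calculation gives a barrier of 21.6 kcal/mol above the complex of the two partners, in electronic energy at B3LYP-D3(BJ)/def2-SVP in the gas phase. Beside it stands a barrier of 25.5 kcal/mol above the complex of the two partners, in electronic energy at ωB97M-V/def2-TZVP//B3LYP-D3(BJ)/def2-SVP in the gas phase.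

How far have the bond changes come at the transition state? Judged by how far the bond changes have come at the transition state, 39% on average (under 40% early, over 60% late), the transition state is early; the per cent of the stretch says where it lies on the way, which is another measure.

Once more we look at N9 with C4 and N8 with C7. 99% of the way along the stretch of the path in which the bonds change, the electronic energy at B3LYP-D3(BJ)/def2-SVP in the gas phase lies 9.9 kcal/mol below the complex of the two partners; N9-C4 measures 1.54 Å (bond order 0.94), N8-C7 measures 1.51 Å (0.97).

At 99% of that stretch the path is not yet at its end: the energy there lies 8.8 kcal/mol above the minimum at the product end of the path. The step comes out with a reaction energy of -18.7 kcal/mol between the minima at the two ends of the path, in electronic energy at B3LYP-D3(BJ)/def2-SVP in the gas phase.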